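`c1ccc(C/[CH:5]=[CH:4]/[O:9][CH2:6][CH:3]=[CH2:7])cc1`

Six atoms, C5, C4, O9, C6, C3 and C7, make up the ring in which the bonds change at the transition state of this step, and that ring has the shape of a boat: `c1ccc(C/[CH:5]=[CH:4]/[O:9][CH2:6][CH:3]=[CH2:7])cc1>>c1ccc(C[C@@H:5]([CH2:7][CH:3]=[CH2:6])[CH:4]=[O:9])cc1`. The reactant is an allyl vinyl ether, with O9 joining two carbon chains as drawn. On one side, O9 carries C4, which is double-bonded to C5, and C5 bears a benzyl group. On the other side, O9 carries the methylene carbon C6, which is bonded to C3, and C3 is double-bonded to the terminal methylene carbon C7. Read along the chain, the atoms run C5, C4, O9, C6, C3, C7, so C5 and C7 stand at its two ends, and these are the two carbons that must become bonded. C5-C7 forms, and it is the one bond gained. O9-C6 breaks, and it is the one bond lost. Both double bonds of the chain give way: C5-C4 drops to a single bond and C3-C7 drops to a single bond. In their place, C4-O9 rises to a double bond and C6-C3 rises to a double bond. The product therefore carries an aldehyde group, with C4 as its carbon and O9 as its oxygen. C5 now holds four different groups: a hydrogen, the aldehyde carbon C4, the benzyl group and an allyl chain attached through C7. That chain is bonded at the carbon that was its free end in the reactant, and C6, once bonded to oxygen, is now the terminal methylene carbon. The benzyl group stays on C5 throughout. How high is the barrier to this reorganisation of six atoms? No structure was relaxed in a solvent: each number there rests on single points at the gas-phase geometries and is set against the gas phase; energies are electronic, at B3LYP-D3(BJ)/def2-SVP, the barrier counted from the minimum at the reactant end of the path; 0.5 kcal/mol or less counts as about the same. The calculation assigns this step a barrier of 30.5 kcal/mol in the gas phase. In the conductor-like model acetonitrile lowers the barrier by 1.6 kcal/mol and toluene lowers it by 0.8 kcal/mol. In SMD acetonitrile lowers the barrier by 1.3 kcal/mol and toluene lowers it by 0.7 kcal/mol. The conductor-like model and SMD lie within 0.5 kcal/mol of each other in the barrier, for each solvent. By charge is meant the IAO charge. The labelled atoms are C5, C4, O9, C6, C3 and C7 of the drawn chain: at them C5-C7 forms, O9-C6 breaks, C5-C4 and C3-C7 each drop to a single bond, and C4-O9 and C6-C3 each rise to a double bond. The labelled atoms bear 0.18 e more charge, whatever its sign, at the transition state than at the reactant end of the path. Of every 100 steps computed alike whose labelled atoms bear over 0.10 e more charge, signs aside, at the transition state, acetonitrile in the conductor-like model lowers the barrier in 64, leaves it about the same in 20 and raises it in 16: this step is one of the 64 with the lower barrier; in SMD acetonitrile lowers this step's barrier.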